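The forecaster's first thought on seeing the structures went to the two unsaturated ends of one open chain. The step as drawn is `COC(=O)O[C:4](/[CH:8]=[CH:5]/CCC[CH:6]=[CH2:1])=[CH2:9]>>COC(=O)O[C:4]1=[CH:8][C@H:5]2CCC[C@@H:6]2[CH2:1][CH2:9]1`. The step drawn here, read from left to right, is an intramolecular Diels-Alder reaction.

What does the chain bring to the step? C9, C4, C8 and C5 make up the diene, a four-carbon unit with two drawn double bonds, C4-C9 and C5-C8. The carbonate group is attached through oxygen to C4, an inner carbon of that unit. C6 and C1 make up a terminal alkene, and three methylene groups tie C6 to C5. C5-C6 and C9-C1 form, C8-C4 rises to a double bond, and C5-C8, C4-C9 and C6-C1 each drop to a single bond. The product carries a five-membered ring fused to a six-membered ring, and the carbonate group stays on C4. The path studied has the ring fusion trans at the saddle point.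

How high should the barrier be? The forecaster reasoned that the oxygen on C4 should make the diene electron-rich. It judged the alkene to be a plain alkyl-substituted partner. It expected a modest electronic push from that pairing. The tether and the oxygen were expected to lower the barrier somewhat. The trans path should twist the short tether somewhat more than the cis one. From these points the forecaster inferred a figure for the barrier.

How long should the two new bonds be at the saddle point? The forecaster reasoned that the tether should force C5 and C6 close together. C9 and C1 were thought to be free of that hold. The forecaster judged that the electron-rich C9 and the unpolarised C1 should give no strong reason for C9-C1 to develop faster. It expected C5-C6 to be the shorter bond at the transition state. It expected C9-C1 to be the longer one.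

What should the transition state look like? The forecaster reasoned that the pi bonds should be partly broken at the saddle point. It expected the new sigma bonds to be partly made. It expected neither change to be far advanced. It concluded that the transition state should be central.

Now the calculation, and the climb to the saddle point. Energies are given in electronic energy at ωB97M-V/def2-TZVP//B3LYP-D3(BJ)/def2-SVP in the gas phase, unless something else is named, and a barrier is counted from the reactant at its lowest located minimum. The calculation gives a barrier of 26.2 kcal/mol in electronic energy above the reactant at its lowest located minimum at ωB97M-V/def2-TZVP//B3LYP-D3(BJ)/def2-SVP in the gas phase. The blind forecast of 26.0 kcal/mol for the barrier in electronic energy above the reactant at its lowest located minimum at ωB97M-V/def2-TZVP//B3LYP-D3(BJ)/def2-SVP in the gas phase lies 0.2 kcal/mol under the calculated value and counts as a hit. The step as a whole comes with a reaction energy in electronic energy between the separate, relaxed molecules of the two sides at ωB97M-V/def2-TZVP//B3LYP-D3(BJ)/def2-SVP in the gas phase that comes to -37.8 kcal/mol.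

Where do the two new bonds stand? The path runs in one stage. The optimised structure of the saddle point has C5-C6 at 2.22 Å at the transition state. The forecast of 2.15 Å for C5-C6 is 0.07 Å shorter than the calculated value and counts as a hit. Then comes C9-C1 at 2.24 Å. The forecast of 2.35 Å for C9-C1 is 0.11 Å longer than the calculated value and counts as a hit. C5-C6 at the transition state, 2.22 Å, and C9-C1, 2.24 Å, are about the same. The product has C5-C6 at 1.53 Å at the product end of the path and C9-C1 at 1.54 Å.

What do the four carbons of the new bonds carry? By bond order is meant the Wiberg bond order in the IAO basis, by charge the IAO charge, at B3LYP-D3(BJ)/def2-SVP. At one methylene end the calculation has C9 with a charge of -0.33 e at the reactant end of the path and C9 with a charge of -0.29 e at the transition state. The other methylene end shows C1 with a charge of -0.31 e at the reactant end of the path and C1 with a charge of -0.28 e at the transition state. Of the two remaining carbons, the calculation has C5 with a charge of -0.10 e at the reactant end of the path and C5 with a charge of -0.09 e at the transition state. The last of the four is C6 with a charge of -0.12 e at the reactant end of the path, and beside it stands C6 with a charge of -0.12 e at the transition state.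

How far have the bonds changed at the saddle point? The new bonds carry a bond order of 0.35 for C5-C6 and a bond order of 0.39 for C9-C1. In the old skeleton the calculation has a bond order of 1.35 for C8-C4 and a bond order of 1.48 for C5-C8. Beside them stand a bond order of 1.48 for C4-C9 and a bond order of 1.52 for C6-C1. C5-C6 stands at 35% of its change in bond order, and C9-C1 stands at 38% of its change in bond order. On average the two forming bonds stand at 37% of their change in bond order. C9-C1 and C5-C6 are about equally far along at the transition state. As for the position of the transition state along the path, the blind forecast that the transition state would be central does not hold: this is an early transition state.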